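Read the groups at the reacting atoms straight off this drawing: `C[C:4]#[N+:6][CH2-:2].CS(=O)(=O)/[CH:8]=[CH:3]/C>>CS(=O)(=O)[C@H:8]1[CH2:2][N:6]=[C:4](C)[C@@H:3]1C`. As drawn, from left to right, this step is a 1,3-dipolar cycloaddition of a nitrile ylide to an alkene. What do you have on the left? In `C[C:4]#[N+:6][CH2-:2]` a methyl group sits on C4, C4 is triple-bonded to N6, which carries the formal positive charge, and C2 at the other end of the chain is a methylene carbon with the formal negative charge. Beside it you have `CS(=O)(=O)/[CH:8]=[CH:3]/C`: a methylsulfonyl group on C8, a methyl group on C3, one hydrogen on each of these two carbons, and the two groups trans across the double bond C3-C8. And on the right? `CS(=O)(=O)[C@H:8]1[CH2:2][N:6]=[C:4](C)[C@@H:3]1C` is one neutral molecule with a five-membered ring of C8, C2, N6, C4 and C3. Which bonds are new? You find two, C4-C3 and C2-C8, each joining a carbon of the ylide to a carbon of the alkene. Which are gone? No bond breaks outright: C3-C8 drops to a single bond, and the carbon-nitrogen triple bond of the left side is a double bond on the right. In the product, C8 and C3 are both drawn as stereocentres. Reaction energies are differences between the separate, relaxed molecules of the two sides; all energies are electronic energies in the gas phase; the geometries come from B3LYP-D3(BJ)/def2-SVP and stay the same at both levels. The reaction energy of this step is -75.8 kcal/mol at B3LYP-D3(BJ)/def2-SVP, -80.1 kcal/mol at ωB97M-V/def2-TZVP; that is a shift of -4.3 kcal/mol. In this class, with 262 steps counted, the same change of level shifts the reaction energy by -6.6 kcal/mol in the median, by -7.9 kcal/mol to -5.8 kcal/mol in eight of ten; among those counted, this step lies over that span. For a further step in this class, the reaction energy at ωB97M-V/def2-TZVP is estimated as the one at B3LYP-D3(BJ)/def2-SVP less 6.6 kcal/mol, give or take 1.3 kcal/mol (how far the span above reaches from its median); the margin tells how well the one level can stand in for the other in this class, not how accurate either is. This step by the rule: -75.8 kcal/mol less 6.6 kcal/mol comes to -82.4 kcal/mol; the value computed at ωB97M-V/def2-TZVP is -80.1 kcal/mol; the difference, 2.3 kcal/mol, is outside the margin.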